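What the forecaster had in hand were the two drawn structures, `[H]/[N:2]=[C:3](\O)[N:1](C)[C:5](C)(C)C` and `C/[N:1]=[C:3](\O)[NH:2][C:5](C)(C)C`, the list of the bonds that change, and the level and medium of the calculation; no energy, no length and no bond order was available to it. From the drawings alone the following can be read. The quaternary carbon C5 of the tert-butyl group is bonded to N1, which also bears a methyl group. N1 is joined to C3, and C3 carries a hydroxyl group and a double bond to N2. In the product C5 sits on N2, and the double bond lies between C3 and N1. The bond C5-N1 breaks, the bond C5-N2 forms, and the reacting atoms N1, C3, N2 and C5 close a ring of four atoms at the transition state.

The forecaster reasoned that the migrating carbon would bridge both nitrogens. It reasoned that a shift of this kind could not use an ideal bonding geometry, so that the bonding at C5 should be weak on both sides. The forecaster pictured a cation-like tert-butyl fragment facing a framework over which the negative charge would be spread. It argued that the tert-butyl group should tolerate such a separation of charge, yet that the barrier should remain large where no solvent could stabilise the charges. The forecaster judged the two nitrogens to be electronically alike, so that both partial bonds should be long and close in length. It expected C5-N1 to be the slightly longer one, since the forecaster thought the leaving side would be looser on account of the methyl group on N1. The forecaster concluded that a bridging geometry so close to symmetric should place the transition state midway between reactant and product.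

The geometry comes before the energy. In the optimised reactant the bond to be given up appears as C5-N1 at 1.50 Å at the reactant end of the path. The saddle point, characterised by a single imaginary frequency of 380i cm-1, has C5-N1 at 2.37 Å at the transition state. For this distance, the forecast of 2.32 Å for C5-N1 was 0.05 Å too short, which counts as a hit. On the other side of the ring the same structure shows C5-N2 at 2.39 Å. The forecast of 2.22 Å for C5-N2 was 0.17 Å too short.

How high does this four-atom ring lie? A convention is needed at this point: unless something else is named, an energy here is an electronic energy at ωB97M-V/def2-TZVP on geometries from B3LYP-D3(BJ)/def2-SVP in the gas phase, and a barrier is counted from the minimum at the reactant end of the path. Two other functionals were applied to the same structures, giving a barrier of 68.8 kcal/mol in electronic energy above the minimum at the reactant end of the path at B3LYP-D3(BJ)/def2-SVP in the gas phase. The second of them yields a barrier of 75.1 kcal/mol in electronic energy above the minimum at the reactant end of the path at M06-2X/def2-TZVP//B3LYP-D3(BJ)/def2-SVP in the gas phase. The reference value of this discussion is a barrier of 72.5 kcal/mol in electronic energy above the minimum at the reactant end of the path at ωB97M-V/def2-TZVP//B3LYP-D3(BJ)/def2-SVP in the gas phase. Concerning that height, the blind forecast of 42.0 kcal/mol for the barrier in electronic energy above the minimum at the reactant end of the path at ωB97M-V/def2-TZVP//B3LYP-D3(BJ)/def2-SVP in the gas phase was 30.5 kcal/mol too low.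

There remains the place of the saddle point along the path. For what comes next, the bond orders are of Wiberg's kind, in the IAO basis and the charges are IAO charges, at B3LYP-D3(BJ)/def2-SVP. Bond by bond, C5-N1 has covered 69% of the way to its product bond order at the transition state, and C5-N2 has covered 28% of the way to its product bond order. Across the pair, the two forming and breaking bonds have made 49% of their change in bond order on average. On the position, the blind forecast that the transition state would be central holds: the saddle point is central.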